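Notes to self, alkyl shift from nitrogen to oxygen. The forecaster thought of an intramolecular shift of an alkyl group as soon as it saw the two structures. The reactant is `C[CH:5](C)[N+:3](O[O-:8])=[CH2:2]` and the product is `C[CH:5](C)[O:8]O[N:3]=[CH2:2]`. As drawn, N3 carries a formal positive charge and O8 a formal negative charge in the reactant, and the product is drawn with no formal charges. C5-N3 breaks and C5-O8 forms. The reacting atoms make a ring of four atoms at the saddle point.

Now the forecaster's reasoning, kept short. The forecaster reasoned that the step should release a lot of energy, since the charge separation would vanish and a strong bond to oxygen would replace the bond to the cationic nitrogen. The forecaster argued that C5 could carry partial positive charge while held between nitrogen and oxygen, and that this would make stretching the old bond cheaper. Against that, the forecaster held that the four-membered arrangement would be costly and that the oxygen lone pair would meet the carbon at an awkward angle. The forecaster judged that the two methyl groups would help mainly by electron donation. Weighing these, it reasoned that the barrier should come out moderate. From the expected energy release the forecaster inferred that the transition state would look like the reactant. The old bond was expected to be stretched yet still partly intact, and the new bond was expected to be still long.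

Geometry next. The calculation puts the saddle point at 2.30 Å for C5-O8 and 2.16 Å for C5-N3 at the transition state. A word on definitions for what comes now: the charges are IAO charges and the bond orders are of Wiberg's kind, in the IAO basis, at B3LYP-D3(BJ)/def2-SVP on the data set's geometries. The calculation gives a C5-O8 bond order of 0.32 at the transition state and a C5-N3 bond order of 0.34. Beside them stands a C2-N3 bond order of 1.80. On how far each has come: C5-O8 stands at 33% of its change in bond order, and C5-N3 stands at 64% of its change in bond order. Comparing the two shares, C5-N3 is further along than C5-O8 at the transition state. On the average, the two forming and breaking bonds have made 49% of their change in bond order on average at the transition state, and the calculation gives a synchronicity of 0.68 at the transition state. For the charges the calculation gives C5 with a charge of 0.10 e at the transition state, N3 with a charge of 0.03 e and O8 with a charge of -0.46 e.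

Now the energies, and the convention for them: what follows is electronic energy at B3LYP-D3/TZVP in the gas phase wherever nothing else is named, with each barrier counted from the reactant as the data set optimised it on its own. The energies are the RGD1 data set's own, at B3LYP-D3/TZVP; the set assigned the saddle point to this reaction with a trained classifier and reports no path followed from it at a DFT level; bond orders and charges are ours, at B3LYP-D3(BJ)/def2-SVP on the data set's geometries. The calculation gives a barrier of 40.4 kcal/mol in electronic energy at B3LYP-D3/TZVP in the gas phase (above the reactant as the data set optimised it on its own). For the two sides it gives a reaction energy of -27.4 kcal/mol in electronic energy at B3LYP-D3/TZVP in the gas phase (between the molecules of the two sides, each as the data set optimised it on its own). For the way back it gives a reverse barrier of 67.8 kcal/mol in electronic energy at B3LYP-D3/TZVP in the gas phase (above the product as the data set optimised it on its own).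

Verdicts, item by item. On the height of the climb: the blind forecast of 28.0 kcal/mol for the barrier in electronic energy at B3LYP-D3/TZVP in the gas phase (above the reactant as the data set optimised it on its own) came out 12.4 kcal/mol too low. On the forming bond: the blind forecast of 2.15 Å for C5-O8 at the transition state came out 0.15 Å too short, which counts as a hit. On the breaking bond: the forecast of 2.00 Å for C5-N3 came out 0.16 Å too short. On the position of the saddle point: the blind forecast that the transition state would be early does not hold: the transition state is central.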